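The step is drawn as `C[C:1]([C-:8](C#N)[N+:5](C(F)F)=[CH2:3])=[O:7]>>C[C:1]1=[C:8](C#N)[N:5](C(F)F)[CH2:3][O:7]1`. C3 is a methylene end, joined by a double bond to N5, which is formally positive. N5 also carries a difluoromethyl group and is bonded to C8, the formally negative carbon. C8 bears a cyano group and is bonded to C1. C1 carries a methyl group and, by a double bond, the carbonyl oxygen O7. C3 and O7 are the two ends of a chain that runs through N5, C8 and C1.

The step drawn here, read from left to right, is a ring closure of an acyl azomethine ylide to a 4-oxazoline.

The product, `C[C:1]1=[C:8](C#N)[N:5](C(F)F)[CH2:3][O:7]1`, has a five-membered ring. Which bonds have to change to reach it? C3-O7 forms and closes the ring, and no bond is drawn as breaking. N5-C3 drops to a single bond, C1-O7 drops to a single bond, and C8-C1 gains double-bond character.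

Bonds and atoms can now be followed along the path. Charges are IAO charges and bond orders are Wiberg bond orders in the IAO basis, at B3LYP-D3(BJ)/def2-SVP. Which end of the new bond changes its charge on the way to the transition state? The calculation has C3 with a charge of -0.18 e at the reactant end of the path and C3 with a charge of -0.05 e at the transition state. At the oxygen end of the bond it has O7 with a charge of -0.46 e at the reactant end of the path and O7 with a charge of -0.44 e at the transition state.

How long is the new bond at the saddle point? The optimised structure has C3-O7 at 2.22 Å, and the closed ring has C3-O7 at 1.44 Å at the product end of the path.

How far has that bond come in terms of bond order? C3-O7 has made 22% of its change in bond order at the transition state, with C3-O7 with a bond order of 0.28.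

And the bonds that are redrawn? The saddle point carries C8-C1 with a bond order of 1.25, N5-C3 with a bond order of 1.47 and C1-O7 with a bond order of 1.56.

Where between reactant and product does this structure lie, and does anything stand between them on the path? The transition state is early, and the path has a single stage.

How high is the climb to the saddle point? Unless something else is named, barriers are counted from the reactant at its lowest located minimum and given in electronic energy, in the gas phase, at ωB97M-V/def2-TZVP//B3LYP-D3(BJ)/def2-SVP. For this ring closure the calculation gives a 3.1 kcal/mol barrier in electronic energy above the reactant at its lowest located minimum at ωB97M-V/def2-TZVP//B3LYP-D3(BJ)/def2-SVP in the gas phase.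

Where does the step end? The closed ring comes out with a -22.1 kcal/mol reaction energy in electronic energy between the reactant and the product, each at its lowest located minimum at ωB97M-V/def2-TZVP//B3LYP-D3(BJ)/def2-SVP in the gas phase.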